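`C/[C:6](c1ccc([N+](=O)[O-])cc1)=[S+:5]\[O-:3].FC(F)(F)[C:7]#[CH:1]`

C6-C7 forms between a carbon of one reactant and the internal alkyne carbon of the other, and O3-C1 forms between an oxygen of the first and the terminal alkyne carbon of the second; in this step C6-S5 drops to a single bond and C7-C1 drops to a double bond. The molecule that supplies C6, S5 and O3 is `C/[C:6](c1ccc([N+](=O)[O-])cc1)=[S+:5]\[O-:3]`. C6 is doubly bonded to S5, and S5 carries O3, with a formal plus charge on S5 and a formal minus charge on O3. The three atoms make a chain with C6 and O3 at its ends. C6 carries two further groups: a methyl group and a phenyl ring with a nitro group para to the point of attachment. As drawn, the methyl group stands cis to O3 across the double bond, and the nitrophenyl group stands trans to it. The other molecule, `FC(F)(F)[C:7]#[CH:1]`, supplies C7 and C1, the triple bond of a three-carbon chain. C1 is the terminal carbon and bears one hydrogen; C7 bears the trifluoromethyl group.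

The product is `C[C@@:6]1(c2ccc([N+](=O)[O-])cc2)[S:5][O:3][CH:1]=[C:7]1C(F)(F)F`, with a ring of five atoms running C6, S5, O3, C1, C7 and back to C6. S5 and O3 are neighbours in this ring, with no formal charge on either atom. C6 is now a saturated ring carbon bonded to S5, C7, the methyl group and the nitrophenyl group, and it is a stereocentre with one configuration drawn. C1 and C7 are the two carbons of the ring's double bond. C1 keeps its hydrogen and is attached to O3; C7 keeps the trifluoromethyl group and stands next to C6. The nitro group stays on the phenyl ring, outside the new ring.

For this reaction's class there is a card, counted over 33 reactions that we computed ourselves; as drawn, each is a 1,3-dipolar cycloaddition of a sulfine (a thiocarbonyl oxide) to an alkyne, and each has a path that joins its two ends; all of them are computed here along the path that bonds the substituted carbon of the alkyne to the carbon end of the dipole, and vary in the group trans to the oxygen on the thiocarbonyl S-oxide's methyl-bearing carbon and in the group on the triple bond. At ωB97M-V/def2-TZVP//B3LYP-D3(BJ)/def2-SVP in the gas phase, all energies are electronic; a barrier counts from the separated molecules. Eight of ten barriers of the card lie between 17.0 kcal/mol and 23.7 kcal/mol; the median is 19.5 kcal/mol. The card's test on itself: each member is left out in turn and given the median of the others; the mean absolute error is 1.9 kcal/mol, and 64% of the estimates lie within two kcal/mol. The card's estimate for this reaction, made without it, comes to 19.5 kcal/mol. Calculated, the barrier is 17.7 kcal/mol. That lies inside the span of the card's middle eight tenths. The estimate missed by 1.8 kcal/mol, too high; that is about as large as the card's mean error of 1.9 kcal/mol. At the saddle point, C6-C7: between 2.32 Å and 2.54 Å in eight of ten of the card's reactions, 2.42 Å by the card's estimate, 2.38 Å in the calculation; O3-C1: between 1.90 Å and 2.04 Å in eight of ten of the card's reactions, 1.97 Å by the card's estimate, 2.00 Å in the calculation. Judged by how far the bond changes have come, the transition state is early.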